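I begin with the bonds to be made and broken in `C[C:2](=[CH2:3])[N-:7][N+:8]#[C:9]C(F)F>>C[C:2]1=[N:7][N:8]=[C:9](C(F)F)[CH2:3]1`. C9-C3 forms. I draw no bond as breaking outright. C2-C3 drops to a single bond. N7-C2 rises to a double bond. C9-N8 goes from a triple bond to a double bond. N7 and N8 carry the formal charges on the left, and the right side has none. C2 bears the methyl group and C9 bears the difluoromethyl group. The chain closes on itself, so one open molecule becomes one ring. The product `CC1=NN=C(C(F)F)C1` has a five-membered ring.

As drawn, from left to right, this step is a 1,5-electrocyclisation of an N-vinyl nitrile imine.

Now I have to pin down what "the barrier" of this step means. How high is the saddle point? Does the number stay put when I change the kind of energy? Where does the count start? I take these in turn, and I commit to one convention before I write any number. Energies are given in electronic energy at ωB97M-V/def2-TZVP//B3LYP-D3(BJ)/def2-SVP in the gas phase and a barrier is counted from the reactant at its lowest located minimum, unless something else is named.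

The bare number comes now. The calculation gives a barrier that comes to 13.5 kcal/mol in electronic energy above the reactant at its lowest located minimum at ωB97M-V/def2-TZVP//B3LYP-D3(BJ)/def2-SVP in the gas phase. That is my anchor.

Zero-point energy is the next term I switch on. I write down a barrier that comes to 12.6 kcal/mol in electronic energy with zero-point energy above the reactant at its lowest located minimum at ωB97M-V/def2-TZVP//B3LYP-D3(BJ)/def2-SVP in the gas phase. Thermal terms come next, and I move to enthalpy. Now I have a barrier that comes to 12.1 kcal/mol in enthalpy above the reactant at its lowest located minimum at ωB97M-V/def2-TZVP//B3LYP-D3(BJ)/def2-SVP in the gas phase. I note that going from electronic energy to enthalpy at B3LYP-D3(BJ)/def2-SVP in the gas phase lowers the barrier, counted from the reactant at its lowest located minimum, by 1.4 kcal/mol.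

Free energy is the next stop. I reach a barrier that comes to 13.3 kcal/mol in free energy (harmonic, 1 atm) above the reactant at its lowest located minimum at ωB97M-V/def2-TZVP//B3LYP-D3(BJ)/def2-SVP in the gas phase. Now I change how the low modes are handled. That leaves a barrier that comes to 12.9 kcal/mol in free energy (low modes after Grimme, 1 atm) above the reactant at its lowest located minimum at ωB97M-V/def2-TZVP//B3LYP-D3(BJ)/def2-SVP in the gas phase. For that same move, going from electronic energy to free energy (low modes after Grimme, 1 atm) at B3LYP-D3(BJ)/def2-SVP in the gas phase moves the barrier, counted from the reactant at its lowest located minimum, by 0.6 kcal/mol: the two values count as about the same.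

One choice remains, the standard state. The standard state of a dissolved species is the reference concentration at which its free energy is defined. I switch the reference and write a barrier that comes to 13.3 kcal/mol in free energy (harmonic, 1 M) above the reactant at its lowest located minimum at ωB97M-V/def2-TZVP//B3LYP-D3(BJ)/def2-SVP in the gas phase. With the low modes treated again, I settle on a barrier that comes to 12.9 kcal/mol in free energy (low modes after Grimme, 1 M) above the reactant at its lowest located minimum at ωB97M-V/def2-TZVP//B3LYP-D3(BJ)/def2-SVP in the gas phase.

Now the starting point. This step has one reactant and no second partner, so I need no complex and no separated pair. Every count so far began at the reactant at its lowest located minimum. The end of the path on the reactant side is a starting point of its own. From there I note a barrier that comes to 13.3 kcal/mol in electronic energy above the minimum at the reactant end of the path at ωB97M-V/def2-TZVP//B3LYP-D3(BJ)/def2-SVP in the gas phase.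

Where does the step lead? I close the ring and compare the two ends.

The step has a -44.3 kcal/mol reaction energy in electronic energy between the minima at the two ends of the path at B3LYP-D3(BJ)/def2-SVP in the gas phase.

It has a -55.8 kcal/mol reaction energy in electronic energy between the minima at the two ends of the path at ωB97M-V/def2-TZVP//B3LYP-D3(BJ)/def2-SVP in the gas phase.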